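In `[CH2:9]=[C:6]([CH2:4][S@@:5](C)=[O:1])C(C)C` the sulfur S5 carries three groups: a methyl group, the oxygen O1 by a double bond, and the methylene carbon C4. The structure is drawn with a defined configuration at S5. C4 is bonded to C6, which bears an isopropyl group and is doubly bonded to the methylene end C9.

What does the step make of this skeleton? The reaction as drawn is `CC(C)[C:6](=[CH2:9])[CH2:4][S@@:5](C)=[O:1]>>CC(C)[C:6]([CH2:9][O:1][S:5]C)=[CH2:4]`.

The step drawn here, read from left to right, is a [2,3]-sigmatropic rearrangement of an allylic sulfoxide or selenoxide (the Mislow-Evans type).

Which bonds change, and between which atoms? C9-O1 forms, and it joins the methylene end to the oxygen on sulfur. C4-S5 breaks, and the sulfur parts from the carbon that held it. C6-C4 rises to a double bond and C9-C6 drops to a single bond. S5-O1 drops to a single bond.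

Which atoms make up the reacting set? In the calculation the transition state holds C9, C6, C4, S5 and O1 in a ring of five atoms. The methyl group on S5 and the isopropyl group on C6 stand outside that ring.

What is new in `[CH2:4]=[C:6]([CH2:9][O:1][S:5]C)C(C)C`? The new link is C9-O1, and S5 now bears two groups, O1 and the methyl group, with no mark of configuration left at S5 in the drawing. C4 is now the methylene end of the double bond, and C9 is a methylene carbon between C6 and O1.

Both barriers are electronic energies in the gas phase, counted from the reactant at its lowest located minimum, on geometries from B3LYP-D3(BJ)/def2-SVP.

From B3LYP-D3(BJ)/def2-SVP to ωB97M-V/def2-TZVP this step's barrier goes from 13.7 kcal/mol to 28.2 kcal/mol: by +14.5 kcal/mol.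

Eight of ten of the 99 steps of its class computed alike show a move between +7.3 kcal/mol and +13.6 kcal/mol, with a median of +12.1 kcal/mol: this step lies over the upper end of that span.

The barrier at B3LYP-D3(BJ)/def2-SVP with the class's median added came within 4.8 kcal/mol of the barrier at ωB97M-V/def2-TZVP in eight of ten or more of these steps: allow for as much on a next step of the class.

For this step the sum is 25.8 kcal/mol and the barrier at ωB97M-V/def2-TZVP 28.2 kcal/mol: 2.4 kcal/mol apart, within the allowance; that allowance is the span's longer side: a step can lie beyond the nearer end of the span and within the allowance; with nothing added the two barriers lie 14.5 kcal/mol apart; this step is itself among the 99 steps counted.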